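Start with the bonds to make and break, by their atom labels, on this drawing: `CC(=O)[N-:7][N+:3](C)=[CH2:9].CCC[CH:4]=[CH2:1]>>CCC[C@H:4]1[CH2:9][N:3](C)[N:7](C(C)=O)[CH2:1]1`. As drawn, from left to right, this step is a 1,3-dipolar cycloaddition of an azomethine imine to an alkene. Two bonds form, C9-C4 and N7-C1, and both are new on the product side. C9-N3 drops to a single bond, and C4-C1 drops to a single bond. No bond in the drawing breaks outright.

The left side has two separate molecules. One is the azomethine imine `[CH2:9]=[N+:3](C)[N-:7]C(C)=O`, a three-atom unit running from C9 through N3 to N7. C9 is a methylene end. N3 bears the formal plus charge and a methyl group. N7 bears the formal minus charge and an acetyl group. The other is the alkene `[CH2:1]=[CH:4]CCC`, a five-carbon chain with its double bond at one end. C1 is the methylene end of that double bond, and C4 carries the propyl group.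

The right side has one molecule, `CCC[C@H:4]1[CH2:9][N:3](C)[N:7](C(C)=O)[CH2:1]1`. Its ring has five members, three carbons and two nitrogens, and the two nitrogens are neighbours. This product carries no formal charges. In the drawing, C4 is a stereocentre with one configuration shown.

Geometries, harmonic frequencies and energies are all computed at B3LYP-D3(BJ)/def2-SVP in the gas phase; in this class two molecules become one; a reaction energy here is the product side's energy less the reactant side's, taken between the separate, relaxed molecules of the two sides; each species counts as an ideal gas at 1 atm, 298.15 K. In electronic energy the reaction energy is -47.2 kcal/mol, in free energy -28.7 kcal/mol: this step's correction comes to +18.5 kcal/mol. Two molecules end as one, so free motion has turned into vibration: the entropy term alone comes to +14.7 kcal/mol; the remaining +3.8 kcal/mol of the correction comes from zero-point energy and thermal enthalpy. Over all 22,021 computed steps in which two molecules become one, whatever their class, none larger than 28 non-hydrogen atoms, the median of the corrections is +18.1 kcal/mol and four in five fall between +16.1 kcal/mol and +19.7 kcal/mol; for a similar step of a class not counted here: add 18.1 kcal/mol to its electronic reaction energy; margin 2.0 kcal/mol. That margin comes from the classes counted, most of them cycloadditions, and does not hold for every class: many steps that join two molecules add only about 15 kcal/mol. In this one class 238 steps are counted: median correction +18.7 kcal/mol, four fifths of them between +17.7 kcal/mol and +19.7 kcal/mol; this step's own correction lies inside that range. With the class known, add 18.7 kcal/mol to a further step's electronic reaction energy to get the one in free energy, with a margin of 1.0 kcal/mol (how far that range reaches from its median); both margins are on the correction between the two kinds of energy, neither on the level's own error. Worked on this step, the rule by the count of molecules gives -29.1 kcal/mol; computed: -28.7 kcal/mol; 0.4 kcal/mol apart, inside the count's margin of 2.0 kcal/mol. With the class known, -47.2 kcal/mol plus 18.7 kcal/mol comes to -28.5 kcal/mol, which leaves 0.2 kcal/mol to the computed -28.7 kcal/mol, inside the class's margin of 1.0 kcal/mol; of the two the class's rule lands nearer.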